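How high is the barrier of this step, when one saddle point seems to carry so many numbers?

Let us begin with the two molecules as drawn, `[CH2:8]=[N+:2]=[N-:9]` and `C[C:4]#[C:5]c1ccccc1F`. C8 carries two hydrogens and is bonded to N2, and N9 is the terminal nitrogen on N2. C4 carries a methyl group. C5 carries a phenyl ring with fluorine in the ortho position. The whole step reads `[CH2:8]=[N+:2]=[N-:9].C[C:4]#[C:5]c1ccccc1F>>C[C:4]1=[C:5](c2ccccc2F)[N:9]=[N:2][CH2:8]1`.

The step drawn here, read from left to right, is a 1,3-dipolar cycloaddition of a diazo compound to an alkyne.

On the right, C8-C4 and N9-C5 are new bonds. C4-C5 is a triple bond on the left and a double bond on the right, and C8-N2 drops to a single bond. The product holds a ring of five atoms: C4, C5, N9, N2 and C8.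

Now think about what the structures alone suggested. The forecaster reasoned that the pi system of the triple bond would be held tightly. It expected a cost for distorting the linear geometry on the way to the saddle point. The forecaster assumed that a range-separated functional would give a somewhat higher barrier than hybrid functionals. For the overall energy the forecaster reasoned that two new sigma bonds would be gained at the cost of one pi bond of the alkyne. It expected the product to keep a carbon-carbon double bond conjugated with the aryl ring. The step should therefore release energy on its way to the ring.

For the numbers, unless the sentence names something else, read every energy as electronic energy at ωB97M-V/def2-TZVP on geometries from B3LYP-D3(BJ)/def2-SVP in the gas phase and every barrier as measured from the separated molecules. At the saddle point the reacting atoms form a ring of five atoms. The calculation gives this point a barrier of 18.5 kcal/mol in electronic energy above the separated molecules at ωB97M-V/def2-TZVP//B3LYP-D3(BJ)/def2-SVP in the gas phase. On the height of that climb, the blind forecast of 17.0 kcal/mol for the barrier in electronic energy above the separated molecules at ωB97M-V/def2-TZVP//B3LYP-D3(BJ)/def2-SVP in the gas phase proved 1.5 kcal/mol too low, which counts as a hit.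

That is your starting number, and each further kind of energy gives a new number for the same saddle point. With zero-point energy included, the step has a barrier of 20.0 kcal/mol in electronic energy with zero-point energy above the separated molecules at ωB97M-V/def2-TZVP//B3LYP-D3(BJ)/def2-SVP in the gas phase. Enthalpy gives a barrier of 19.2 kcal/mol in enthalpy above the separated molecules at ωB97M-V/def2-TZVP//B3LYP-D3(BJ)/def2-SVP in the gas phase.

The free energy of activation is the difference in free energy between the saddle point and the separated molecules, taken at a chosen temperature and standard state. With harmonic modes the step has a barrier of 31.5 kcal/mol in free energy (harmonic, 1 atm) above the separated molecules at ωB97M-V/def2-TZVP//B3LYP-D3(BJ)/def2-SVP in the gas phase. The treatment of the low modes brings a barrier of 31.9 kcal/mol in free energy (low modes after Grimme, 1 atm) above the separated molecules at ωB97M-V/def2-TZVP//B3LYP-D3(BJ)/def2-SVP in the gas phase. The other standard state gives a barrier of 29.6 kcal/mol in free energy (harmonic, 1 M) above the separated molecules at ωB97M-V/def2-TZVP//B3LYP-D3(BJ)/def2-SVP in the gas phase. With both changes in place, the step has a barrier of 30.0 kcal/mol in free energy (low modes after Grimme, 1 M) above the separated molecules at ωB97M-V/def2-TZVP//B3LYP-D3(BJ)/def2-SVP in the gas phase.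

Last, let us see where the step leads. The step yields a reaction energy that comes to -45.1 kcal/mol in electronic energy between the minima at the two ends of the path at B3LYP-D3(BJ)/def2-SVP in the gas phase. It also shows a reaction energy that comes to -50.3 kcal/mol in electronic energy between the minima at the two ends of the path at ωB97M-V/def2-TZVP//B3LYP-D3(BJ)/def2-SVP in the gas phase. The calculation adds a reaction energy that comes to -55.8 kcal/mol in electronic energy between the separate, relaxed molecules of the two sides at ωB97M-V/def2-TZVP//B3LYP-D3(BJ)/def2-SVP in the gas phase. The blind forecast of -47.0 kcal/mol for the reaction energy in electronic energy between the separate, relaxed molecules of the two sides at ωB97M-V/def2-TZVP//B3LYP-D3(BJ)/def2-SVP in the gas phase proved 8.8 kcal/mol too high.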